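`O=[S@@:5]1[CH2:7][CH:6]=[CH:3][CH2:9][O:4]1>>O=[S:5]=[O:4].[CH2:7]=[CH:6][CH:3]=[CH2:9]`

`CC(=O)N(C)[C:6]1=[CH:3][CH2:9][O:4][S@:5](=O)[CH2:7]1>>CC(=O)N(C)[C:6]([CH:3]=[CH2:9])=[CH2:7].O=[S:5]=[O:4]`

The two reactions shown share their class: either one, taken from left to right as drawn, is a retro-hetero-Diels-Alder loss of sulfur dioxide from a sultine to a diene.

Both reactions begin with the same ring of six atoms, S5, C7, C6, C3, C9 and O4, with a further oxygen on S5 outside the ring, and both end in sulfur dioxide beside an open-chain diene. Each member has one molecule on the left-hand side and two on the right-hand side. The bond changes are the same in both drawings. Two ring bonds are gone on the right: C7-S5 and C9-O4. In sulfur dioxide, O4-S5 rises to a double bond. C6-C3, the double bond of the ring, drops to a single bond. C7-C6 and C3-C9 each rise to a double bond, and these two bonds make up the diene, with C7 and C9 as its ends.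

The hydrogen member has a hydrogen on C6. The acetyl(methyl)amino member has an acetyl(methyl)amino group there, bound through its nitrogen. On the left-hand side, this position is a carbon of the ring double bond, next to C7, the carbon bound to S5. On the right-hand side, the group is on the same carbon, now an inner carbon of the diene, double-bonded to C7 and single-bonded to C3. The changed group therefore sits directly on an atom whose bonds change.

One definition serves both members: right-hand side less left-hand side, taken between the separate, relaxed molecules of the two sides; a difference of 1.0 kcal/mol or less is too close to call; above that, the lower reaction energy is the more negative or less positive one; the same structures, those optimised in the gas phase, are used in both media; only the medium changes; the reaction energies stay electronic and at B3LYP-D3(BJ)/def2-SVP.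

Taken in the gas phase, the reaction energy is 14.4 kcal/mol in the hydrogen member's case and 11.2 kcal/mol in the acetyl(methyl)amino member's; the acetyl(methyl)amino member's reaction energy is the lower of the two, by 3.2 kcal/mol.

For the reaction energy in a conductor-like polarizable continuum model of acetonitrile the calculation returns 15.5 kcal/mol for the hydrogen member and 12.6 kcal/mol for the acetyl(methyl)amino member; the acetyl(methyl)amino member's reaction energy is the lower of the two, by 2.9 kcal/mol.

The difference, the acetyl(methyl)amino member's reaction energy less the hydrogen member's, is what a formal exchange would cost or give: the acetyl(methyl)amino member's reaction forwards together with the hydrogen member's backwards.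

Between the gas phase and the conductor-like model of acetonitrile the shifts in reaction energy are +1.1 kcal/mol for the hydrogen member, +1.4 kcal/mol for the acetyl(methyl)amino member: the difference goes from -3.2 kcal/mol to -2.9 kcal/mol, a change of 0.3 kcal/mol.

In this class, where 240 pairs of 221 reactions are counted, the median sizes are 0.6 kcal/mol for the shift of a reaction energy and 0.3 kcal/mol for the change of a difference; in eight pairs out of ten the change stays at 0.7 kcal/mol or less; of 132 pairs with a lower member in the gas phase, that member is still the lower in the conductor-like model of acetonitrile in 120, the other one in none, and the call is too close in 12; this pair was itself counted.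

Looking ahead to the next pair of this class, the difference in the conductor-like model of acetonitrile can be put equal to the one in the gas phase, a rule that is off by 0.7 kcal/mol or less eight times out of ten; the lower member stays the lower in 120 of 132 pairs that can be ranked; single reaction energies are shifted at least twice as much, 0.6 kcal/mol against 0.3 kcal/mol in the median; the counts compare one setting with the other and give no verdict on the continuum model.

For this pair the rule is off by 0.3 kcal/mol, a miss within the 0.7 kcal/mol that covers eight pairs in ten; the acetyl(methyl)amino member stays the lower member, in the gas phase and in the conductor-like model of acetonitrile.

How often such an estimate holds was counted on some computed cases of the class; for further cases it may hold less often.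

A basis as small as def2-SVP describes oxidised sulfur poorly. On the same geometries the more reliable ωB97M-V/def2-TZVP gives gas-phase reaction energies of +8.8 kcal/mol for the hydrogen member and +5.6 kcal/mol for the acetyl(methyl)amino member.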